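Start with what is drawn: `C[C:6](C#N)=[N+:1]=[N-:8].C/[CH:2]=[N:5]/c1ccc(Cl)cc1>>C[C@@:6]1(C#N)[N:1]=[N:8][N:5](c2ccc(Cl)cc2)[C@H:2]1C`. On the left, C6 carries a methyl group and a cyano group and is double-bonded to N1, which is joined to the terminal N8. In the partner, C2 carries a methyl group and a hydrogen and is double-bonded to N5, and N5 carries a benzene ring with a chlorine on it. On the right, C6-C2 and N8-N5 are new bonds, C6-N1 drops to a single bond, and C2-N5 drops to a single bond. C6, N1, N8, N5 and C2 now make up a ring of five atoms.

The step drawn here, read from left to right, is a 1,3-dipolar cycloaddition of a diazo compound to an imine.

What has to be known before "the barrier" means anything? How high is the saddle point between these two ends? In which kind of energy, and from which starting point? A convention comes first: here the level is ωB97M-V/def2-TZVP//B3LYP-D3(BJ)/def2-SVP in the gas phase, energies are told in electronic energy and a barrier is measured from the separated molecules, save where something else is named. On that footing the calculation finds a 20.3 kcal/mol barrier at ωB97M-V/def2-TZVP//B3LYP-D3(BJ)/def2-SVP in the gas phase, in electronic energy, above the separated molecules.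

Is that the only figure this saddle point can carry? Zero-point energy is the vibrational energy that a molecule retains even in its lowest vibrational state. With that term included, the climb comes to a 21.8 kcal/mol barrier at ωB97M-V/def2-TZVP//B3LYP-D3(BJ)/def2-SVP in the gas phase, in electronic energy with zero-point energy, above the separated molecules. What stands in the next kind of energy? Here the step has a 20.9 kcal/mol barrier at ωB97M-V/def2-TZVP//B3LYP-D3(BJ)/def2-SVP in the gas phase, in enthalpy, above the separated molecules. And what of free energy? The computed value is a 35.9 kcal/mol barrier at ωB97M-V/def2-TZVP//B3LYP-D3(BJ)/def2-SVP in the gas phase, in free energy (harmonic, 1 atm), above the separated molecules. Does the handling of the low modes matter? Treating them by the other recipe brings a 36.6 kcal/mol barrier at ωB97M-V/def2-TZVP//B3LYP-D3(BJ)/def2-SVP in the gas phase, in free energy (low modes after Grimme, 1 atm), above the separated molecules. The standard state is still open. Changing it gives a 34.0 kcal/mol barrier at ωB97M-V/def2-TZVP//B3LYP-D3(BJ)/def2-SVP in the gas phase, in free energy (harmonic, 1 M), above the separated molecules. With the low modes handled by the other recipe, the same change gives a 34.7 kcal/mol barrier at ωB97M-V/def2-TZVP//B3LYP-D3(BJ)/def2-SVP in the gas phase, in free energy (low modes after Grimme, 1 M), above the separated molecules.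

From where is the count made? The two partners can also be taken as a complex, a minimum at the reactant end of the path and a starting point of its own. From that minimum the climb is a 27.4 kcal/mol barrier at ωB97M-V/def2-TZVP//B3LYP-D3(BJ)/def2-SVP in the gas phase, in electronic energy, above the complex of the two partners. The free-energy counterpart is a 32.6 kcal/mol barrier at ωB97M-V/def2-TZVP//B3LYP-D3(BJ)/def2-SVP in the gas phase, in free energy (harmonic, 1 atm), above the complex of the two partners. How far apart do the two zeros lie? Counted from the complex of the two partners the barrier in electronic energy at B3LYP-D3(BJ)/def2-SVP in the gas phase is 8.6 kcal/mol higher than counted from the separated molecules. The depth of the complex is no sharp number here: in a double-zeta basis close partners borrow each other's basis functions, and that lowers both the complex and the transition state by a few kcal/mol against the separated molecules.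

Where does the step lead? The step has a reaction energy of -18.1 kcal/mol at ωB97M-V/def2-TZVP//B3LYP-D3(BJ)/def2-SVP in the gas phase, in electronic energy, between the minima at the two ends of the path. The same path has a reaction energy of -12.7 kcal/mol at B3LYP-D3(BJ)/def2-SVP in the gas phase, in electronic energy, between the minima at the two ends of the path.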